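`C[C:7](C)=[S+:9][O-:4].C[Si](C)(C)[C:6]#[CH:1]>>C[Si](C)(C)[C:6]1=[CH:1][C:7](C)(C)[S:9][O:4]1`

`C[C:7](C)=[S+:9][O-:4].O=[N+]([O-])c1ccc([C:6]#[CH:1])cc1>>C[C:7]1(C)[S:9][O:4][C:6](c2ccc([N+](=O)[O-])cc2)=[CH:1]1`

Read from left to right, both reactions drawn here are of one class: each is a 1,3-dipolar cycloaddition of a sulfine (a thiocarbonyl oxide) to an alkyne.

Both reactions start from the same sulfine, and its atoms join the alkyne in the same way in the trimethylsilyl member and in the 4-nitrophenyl member. In that sulfine, C7 carries two methyl groups and a double bond to S9. S9 carries the positive formal charge and is bonded to O4, which carries the negative one. Each alkyne is terminal: C1 bears a hydrogen, C6 bears the group, and a triple bond joins the two. Two bonds form, C7-C1 and O4-C6, so the two ends of the chain C7, S9, O4 are joined to the two alkyne carbons. As drawn, no bond breaks outright. C7-S9 drops to a single bond, and C1-C6 drops to a double bond. The one thing changed is the group on C6, and C6 is an end of the new bond O4-C6. In the trimethylsilyl member, C6 is bonded directly to silicon, which carries three methyl groups. In the 4-nitrophenyl member, C6 is bonded directly to a carbon of a benzene ring, with a nitro group para to that carbon. Each product is a neutral ring of five atoms: C1, C6, O4, S9 and C7. S9 is bonded to O4 and C7 and has no formal charge. C7 keeps both methyl groups, C1 keeps its hydrogen, and C6 keeps the group from the alkyne, on the double bond of the ring.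

Each structure is the one optimised at B3LYP-D3(BJ)/def2-SVP, whatever the level of its energy; which barrier is the lower is said only for gaps over 1.0 kcal/mol; both members' barriers are counted from the separated molecules; the barriers are told in electronic energy, in the gas phase. The trimethylsilyl member's barrier stands at 21.7 kcal/mol and the 4-nitrophenyl member's at 22.9 kcal/mol at M06-2X/def2-TZVP, a gap of 1.2 kcal/mol with the trimethylsilyl member as the lower. At ωB97M-V/def2-TZVP the barrier is 21.2 kcal/mol for the trimethylsilyl member and 22.8 kcal/mol for the 4-nitrophenyl member; the trimethylsilyl member's is the lower by 1.6 kcal/mol. Between M06-2X/def2-TZVP and ωB97M-V/def2-TZVP the two barriers move by -0.5 kcal/mol (the trimethylsilyl member) and -0.1 kcal/mol (the 4-nitrophenyl member): the gap (the 4-nitrophenyl member's barrier less the trimethylsilyl member's) goes from +1.2 kcal/mol to +1.6 kcal/mol and so moves by 0.4 kcal/mol. Taking the counted pairs of the class together, 566 pairs of 461 reactions, the median size of a barrier's move is 0.6 kcal/mol, that of a gap's move 0.2 kcal/mol; 0.5 kcal/mol or less holds for eight of ten gaps; 259 of the pairs have a gap that is called at M06-2X/def2-TZVP: at ωB97M-V/def2-TZVP the order is kept in 251 of these, turned round in none and too close to call in 8; this pair is among those counted. If a further pair of this class is in question, the gap at ωB97M-V/def2-TZVP is usually found within 0.5 kcal/mol of the gap at M06-2X/def2-TZVP; the barriers themselves move at least twice as far: 0.6 kcal/mol in the median against 0.2 kcal/mol; these numbers are on the change of level alone, not on how true either level is. This pair's gap moves by 0.4 kcal/mol, within the 0.5 kcal/mol that eight of ten keep; the order of the two holds, with the trimethylsilyl member the lower at M06-2X/def2-TZVP as at ωB97M-V/def2-TZVP.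

How often such an estimate holds was counted on some computed cases of the class; for further cases it may hold less often.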